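`CCO[CH2:3][C:8][Cl:5]`

Reading the drawing: an ethoxy group sits on C3, through its oxygen, and a chlorine, Cl5, sits on C8, the neighbour of C3: `CCO[CH2:3][C:8][Cl:5]>>CCO/[CH:3]=[CH:8]/[Cl:5]`.

The step drawn here, read from left to right, is a 1,2-shift of hydrogen in a singlet carbene.

The left molecule is a chlorocarbene: C8 carries just two substituents, Cl5 and C3, and no hydrogen. C3 is a methylene carbon, with H3, a second hydrogen and the ethoxy oxygen on it, and a single bond joins it to C8. The right molecule is an alkene with one hydrogen on each end, ethoxy on C3 and chlorine on C8, these two groups drawn trans across the double bond. H3 passes from C3 to C8. H3-C8 is the new bond and H3-C3 is gone. C3-C8 rises to a double bond.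

Both levels are run on one set of geometries, from B3LYP-D3(BJ)/def2-SVP; all energies are electronic energies in the gas phase; by reaction energy is meant the difference between the reactant and the product, each at its lowest located minimum.

This step's reaction energy is -64.1 kcal/mol at B3LYP-D3(BJ)/def2-SVP and -60.3 kcal/mol at ωB97M-V/def2-TZVP: a shift of +3.8 kcal/mol.

Among the 117 steps counted for this class, the shift has a median of +3.7 kcal/mol, eight of ten from +2.6 kcal/mol to +5.4 kcal/mol; this step is among those counted and lies inside that span.

With a further step of this class in hand, the estimate of the reaction energy at ωB97M-V/def2-TZVP is the value at B3LYP-D3(BJ)/def2-SVP plus 3.7 kcal/mol, give or take 1.7 kcal/mol, as far as that span reaches from the median; such a margin covers the move from one level to the other and says nothing of the error left at the second.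

On this step: -64.1 kcal/mol plus 3.7 kcal/mol gives -60.4 kcal/mol, against -60.3 kcal/mol at ωB97M-V/def2-TZVP; the difference, 0.1 kcal/mol, is inside the margin.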